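The 4-cyanophenyl member: `N#Cc1ccc([N:4]=[N+:2]=[N-:1])cc1.COC[CH:6]=[CH2:5]>>COC[C@@H:6]1[N:4](c2ccc(C#N)cc2)[N:2]=[N:1][CH2:5]1`. The tert-butyl member: `CC(C)(C)[N:4]=[N+:2]=[N-:1].COC[CH:6]=[CH2:5]>>COC[C@H:6]1[N:4](C(C)(C)C)[N:2]=[N:1][CH2:5]1`. Read from left to right, both reactions drawn here are of one class: each is a 1,3-dipolar cycloaddition of an azide to an alkene.

Same in both: the alkene `COC[CH:6]=[CH2:5]`, an allyl ether. C5 is its terminal methylene carbon and C6 the neighbouring alkene carbon, which carries a methoxymethyl group that takes no part in the bond changes as drawn. Same too: the azide chain of three nitrogens, drawn with N4 as the substituted end, N2 in the middle with a formal plus charge, and N1 as the free end with a formal minus charge. Two bonds form in each reaction: N4-C6 and N1-C5. Nothing is drawn as breaking. The alkene bond C6-C5 drops to a single bond, and N4-N2 drops to a single bond as well. The drawn products carry no formal charges.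

The one change is the group on N4. In the 4-cyanophenyl member, N4 is bonded to a benzene ring carbon, with a cyano group on the ring carbon para to it. In the tert-butyl member, N4 is bonded to a quaternary carbon carrying three methyl groups. Either way the group sits directly on N4, an atom that gains a bond in the reaction.

The 4-cyanophenyl member gives `COC[C@H:6]1[CH2:5][N:1]=[N:2][N:4]1c1ccc(C#N)cc1`, the tert-butyl member `COC[C@@H:6]1[CH2:5][N:1]=[N:2][N:4]1C(C)(C)C`. Both are triazolines, each with a ring of five atoms: N4, N2, N1, C5 and C6. N4 keeps its group, C6 keeps the methoxymethyl group and is now a stereocentre, and C5 is a ring methylene.

The energies in both media rest on the geometries optimised in the gas phase; a barrier means, for both members, the height above the separated molecules; a gap is called only where it is larger than 1.0 kcal/mol; all barriers here are electronic energies from one level, B3LYP-D3(BJ)/def2-SVP. In the gas phase, the 4-cyanophenyl member has a barrier of 9.7 kcal/mol and the tert-butyl member one of 12.3 kcal/mol; the 4-cyanophenyl member's is the lower by 2.6 kcal/mol. For the 4-cyanophenyl member the barrier in a conductor-like polarizable continuum model of toluene is 10.6 kcal/mol, for the tert-butyl member it is 13.4 kcal/mol: the two lie 2.8 kcal/mol apart, and the 4-cyanophenyl member has the lower barrier. The 4-cyanophenyl member's barrier moves by +0.9 kcal/mol from the gas phase to the conductor-like model of toluene, the tert-butyl member's by +1.1 kcal/mol: the gap (the tert-butyl member's barrier less the 4-cyanophenyl member's) goes from +2.6 kcal/mol to +2.8 kcal/mol and so moves by 0.2 kcal/mol. Across 490 counted pairs of 505 reactions in this class, barriers move by 0.8 kcal/mol in the median, gaps by 0.3 kcal/mol, each taken without its sign; in eight of ten pairs the gap moves by 0.6 kcal/mol at most; among the 278 pairs with a called gap in the gas phase the order is the same in the conductor-like model of toluene for 253, the other way round for none and too close to call for 25; the count takes in this pair too. Should a further pair of this class come up, carry the gap over from the gas phase to the conductor-like model of toluene unchanged and allow 0.6 kcal/mol, which covers eight cases of ten; the barriers themselves move at least twice as far: 0.8 kcal/mol in the median against 0.3 kcal/mol; what is counted is what the change of medium does to a pair's gap, not the error of the continuum model. Worked on this pair: a move of 0.2 kcal/mol, within the allowance of 0.6 kcal/mol; and the order stands: the lower barrier is the 4-cyanophenyl member's in the gas phase and in the conductor-like model of toluene.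

How often such an estimate holds was counted on some computed cases of the class; for further cases it may hold less often.

B3LYP-D3(BJ)/def2-SVP puts the gas-phase barriers too low: on the same geometries ωB97M-V/def2-TZVP gives 16.2 kcal/mol for the 4-cyanophenyl member and 19.5 kcal/mol for the tert-butyl member.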